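Find the bonds to be made and broken in `C[CH2:4][OH:8].C[C:9](C)=[N:6]c1ccccc1Cl>>C[CH:4]=[O:8].C[CH:9](C)[NH:6]c1ccccc1Cl`: H4-C9 and H8-N6 form, H4-C4 and O8-H8 break. On the left you have two molecules. In the alcohol, C4 carries a methyl group and H4, and O8 carries H8. In the imine, C9 carries two methyl groups and is doubly bonded to N6, and N6 carries the chlorinated benzene ring. H4 moves from C4 to C9, and H8 moves from O8 to N6. C4-O8 rises to a double bond, and C9-N6 drops to a single bond.

The step drawn here, read from left to right, is an uncatalysed transfer of two hydrogens from an alcohol to an imine.

Now, how high is the barrier of this step? One and the same saddle point can be quoted with several numbers, so which number do you mean, and how far apart do those numbers stand? Let us walk through them one kind of energy at a time.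

We need a convention to begin with: the level is ωB97M-V/def2-TZVP//B3LYP-D3(BJ)/def2-SVP in the gas phase, the energies are given in electronic energy and a barrier is counted from the separated molecules, unless something else is named. Here the step has a barrier of 29.6 kcal/mol at ωB97M-V/def2-TZVP//B3LYP-D3(BJ)/def2-SVP in the gas phase, in electronic energy, above the separated molecules.

What comes next? Zero-point energy is the vibrational energy that a molecule retains even in its lowest vibrational state. Add that term and you reach a barrier of 28.2 kcal/mol at ωB97M-V/def2-TZVP//B3LYP-D3(BJ)/def2-SVP in the gas phase, in electronic energy with zero-point energy, above the separated molecules. Going from electronic energy to electronic energy with zero-point energy at B3LYP-D3(BJ)/def2-SVP in the gas phase lowers the barrier, counted from the separated molecules, by 1.4 kcal/mol.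

And what about enthalpy? Taking that step along the ladder, you arrive at a barrier of 27.2 kcal/mol at ωB97M-V/def2-TZVP//B3LYP-D3(BJ)/def2-SVP in the gas phase, in enthalpy, above the separated molecules.

Now you come to free energy. The same saddle point now stands at a barrier of 41.5 kcal/mol at ωB97M-V/def2-TZVP//B3LYP-D3(BJ)/def2-SVP in the gas phase, in free energy (harmonic, 1 atm), above the separated molecules. Going from electronic energy to free energy (harmonic, 1 atm) at B3LYP-D3(BJ)/def2-SVP in the gas phase raises the barrier, counted from the separated molecules, by 11.9 kcal/mol.

What does the treatment of the low modes do? The calculation arrives at a barrier of 41.8 kcal/mol at ωB97M-V/def2-TZVP//B3LYP-D3(BJ)/def2-SVP in the gas phase, in free energy (low modes after Grimme, 1 atm), above the separated molecules.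

Finally, what does the standard state do? Take the harmonic route once again, and you find a barrier of 39.6 kcal/mol at ωB97M-V/def2-TZVP//B3LYP-D3(BJ)/def2-SVP in the gas phase, in free energy (harmonic, 1 M), above the separated molecules. The route with the treated low modes ends at a barrier of 39.9 kcal/mol at ωB97M-V/def2-TZVP//B3LYP-D3(BJ)/def2-SVP in the gas phase, in free energy (low modes after Grimme, 1 M), above the separated molecules.

So where does the step lead? The step has a 4.1 kcal/mol reaction energy at ωB97M-V/def2-TZVP//B3LYP-D3(BJ)/def2-SVP in the gas phase, in electronic energy, between the minima at the two ends of the path. The path shows a 2.8 kcal/mol reaction energy at B3LYP-D3(BJ)/def2-SVP in the gas phase, in electronic energy, between the minima at the two ends of the path.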